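`CO[C:7](=[CH2:9])[O:6][CH2:5][C:2]([N+](=O)[O-])=[CH2:4]`

C9-C4 forms and O6-C5 breaks. These are the two sigma changes that turn `CO[C:7](=[CH2:9])[O:6][CH2:5][C:2]([N+](=O)[O-])=[CH2:4]` into `CO[C:7]([CH2:9][CH2:4][C:2]([N+](=O)[O-])=[CH2:5])=[O:6]`. Around them the drawn double bonds move over: C9-C7 drops to a single bond while C7-O6 rises to a double bond, and C2-C4 drops to a single bond while C5-C2 rises to a double bond. The six labelled atoms C9, C7, O6, C5, C2 and C4 close a ring of six atoms at the transition state, and its shape is a chair.

How high does this saddle point lie? The question has no single reply until a convention is fixed. For the energies, what follows is electronic energy at ωB97M-V/def2-TZVP on geometries from B3LYP-D3(BJ)/def2-SVP in the gas phase wherever nothing else is named, with each barrier counted from the reactant at its lowest located minimum. The chair then shows a barrier in electronic energy above the reactant at its lowest located minimum at ωB97M-V/def2-TZVP//B3LYP-D3(BJ)/def2-SVP in the gas phase that comes to 18.6 kcal/mol.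

What happens when the nuclei are allowed their motion? Zero-point energy is the vibrational energy that a molecule keeps even at absolute zero, counted over all its modes. With it included, the same saddle point has a barrier in electronic energy with zero-point energy above the reactant at its lowest located minimum at ωB97M-V/def2-TZVP//B3LYP-D3(BJ)/def2-SVP in the gas phase that comes to 18.2 kcal/mol.

And with thermal terms? The next kind of energy yields a barrier in enthalpy above the reactant at its lowest located minimum at ωB97M-V/def2-TZVP//B3LYP-D3(BJ)/def2-SVP in the gas phase that comes to 17.6 kcal/mol. One kind onward stands a barrier in free energy (harmonic, 1 atm) above the reactant at its lowest located minimum at ωB97M-V/def2-TZVP//B3LYP-D3(BJ)/def2-SVP in the gas phase that comes to 19.9 kcal/mol.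

Does the treatment of the low modes matter? For that treatment the calculation finds a barrier in free energy (low modes after Grimme, 1 atm) above the reactant at its lowest located minimum at ωB97M-V/def2-TZVP//B3LYP-D3(BJ)/def2-SVP in the gas phase that comes to 19.1 kcal/mol.

Does the standard state matter for a step with one reactant and one product? At the other standard state comes a barrier in free energy (low modes after Grimme, 1 M) above the reactant at its lowest located minimum at ωB97M-V/def2-TZVP//B3LYP-D3(BJ)/def2-SVP in the gas phase that comes to 19.1 kcal/mol.

What do other levels make of the very same geometries? Side by side, on the geometries optimised at B3LYP-D3(BJ)/def2-SVP, the saddle point's and those of the minima on both sides, the barrier in electronic energy above the reactant at its lowest located minimum in the gas phase comes to 14.7 kcal/mol at B3LYP-D3(BJ)/def2-SVP, 15.6 kcal/mol at B3LYP/6-31G(d), 14.4 kcal/mol at B3LYP-D3(BJ)/def2-TZVP, 17.8 kcal/mol at ωB97X-D/6-311+G(d,p) and 18.6 kcal/mol at ωB97M-V/def2-TZVP. Against the geometry's own level, in electronic energy in the gas phase, the change from B3LYP-D3(BJ)/def2-SVP to B3LYP/6-31G(d)//B3LYP-D3(BJ)/def2-SVP moves the barrier, counted from the reactant at its lowest located minimum, by 0.9 kcal/mol, which counts as about the same. With the bigger basis, in electronic energy in the gas phase, the change from B3LYP-D3(BJ)/def2-SVP to B3LYP-D3(BJ)/def2-TZVP//B3LYP-D3(BJ)/def2-SVP moves the barrier, counted from the reactant at its lowest located minimum, by 0.3 kcal/mol, which counts as about the same. For the fourth level, in electronic energy in the gas phase, the change from B3LYP-D3(BJ)/def2-SVP to ωB97X-D/6-311+G(d,p)//B3LYP-D3(BJ)/def2-SVP raises the barrier, counted from the reactant at its lowest located minimum, by 3.1 kcal/mol.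

What does a surrounding medium do? For toluene, going from the gas phase to a conductor-like polarizable continuum model of toluene at B3LYP-D3(BJ)/def2-SVP, in electronic energy, lowers the barrier, counted from the reactant at its lowest located minimum, by 1.4 kcal/mol. In the second model of that solvent, going from the gas phase to the SMD (solvation model based on density) continuum model of toluene at B3LYP-D3(BJ)/def2-SVP, in electronic energy, lowers the barrier, counted from the reactant at its lowest located minimum, by 1.6 kcal/mol. For acetonitrile, going from the gas phase to a conductor-like polarizable continuum model of acetonitrile at B3LYP-D3(BJ)/def2-SVP, in electronic energy, lowers the barrier, counted from the reactant at its lowest located minimum, by 2.7 kcal/mol. Finally, going from the gas phase to the SMD (solvation model based on density) continuum model of acetonitrile at B3LYP-D3(BJ)/def2-SVP, in electronic energy, lowers the barrier, counted from the reactant at its lowest located minimum, by 3.0 kcal/mol.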